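Question: which bonds change when this diazo compound meets this nitrile, and what barrier does the step carry?

Read from the drawing `CC[CH:2]=[N+:4]=[N-:7].C1COC([C:1]#[N:8])O1>>CC[C@H:2]1[N:4]=[N:7][N:8]=[C:1]1C1OCCO1`, an ethyl group and one hydrogen sit on C2, the carbon end of the diazo compound, and a dioxolane ring sits on C1, the carbon of the cyano group.

The step drawn here, read from left to right, is a 1,3-dipolar cycloaddition of a diazo compound to a cyano group.

In the diazo compound C2 is double-bonded to N4, and N4 is double-bonded to the terminal N7; N4 carries the formal positive charge and N7 the formal negative charge. In the nitrile C1 is triple-bonded to N8, and C1 is joined to the ring carbon that stands between the two oxygens and bears one hydrogen. Two bonds form: C2-C1 joins the carbon end of the diazo compound to the carbon of the cyano group, and N7-N8 joins the terminal nitrogen to the cyano nitrogen. C2-N4 drops to a single bond, and C1-N8 drops to a double bond. New in the product is a neutral ring of five atoms, in which C2 is a saturated stereocentre bearing the ethyl group and one hydrogen, and C1 bears the dioxolane ring.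

Measured from the separated molecules, the two barriers share one level, B3LYP-D3(BJ)/def2-SVP, which also gave geometries and harmonic frequencies; each gas counts as ideal, 1 atm, 298.15 K; in this class two molecules meet at the saddle point. From electronic to Gibbs free energy a barrier adds three changes: zero-point energy, thermal enthalpy, and entropy times minus the temperature. +14.7 kcal/mol: that is the correction of this step, whose barrier is 10.0 kcal/mol in electronic energy and 24.7 kcal/mol in free energy. The entropy term alone comes to +13.9 kcal/mol: at the saddle point two molecules move as one unit, and free motion has turned into vibration. With 57 of the class's steps counted the median correction is +14.0 kcal/mol; four in five range from +12.5 kcal/mol to +14.7 kcal/mol; the step told here lies at the upper end of that range. For a further step of the class: its electronic barrier plus 14.0 kcal/mol, margin 1.5 kcal/mol: enough in at least four of five counted steps. Here: 24.0 kcal/mol by the sum, 24.7 kcal/mol by the calculation: 0.7 kcal/mol apart, inside the margin.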